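Start with what you can read off the drawing, the groups on and next to the reacting atoms: `O=C1CC[N+:6](=[CH2:2])[N-:3]1.C[C:7]#[C:8]CC#N>>C[C:7]1=[C:8](CC#N)[N:3]2C(=O)CC[N:6]2[CH2:2]1`. The step drawn here, read from left to right, is a 1,3-dipolar cycloaddition of an azomethine imine to an alkyne.

What is the first molecule? It is a five-membered ring with two neighbouring nitrogens, N3 and N6. N6 carries the formal positive charge and a double bond to C2, a methylene carbon outside the ring. N3 carries the formal negative charge, and its other ring neighbour is the carbonyl carbon. And the second molecule? It is an internal alkyne with a triple bond between C7 and C8. C7 bears a methyl group, and C8 bears a methylene group that carries the cyano group.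

Which bonds change? C2-C7 forms, and N3-C8 forms. C2-N6 drops to a single bond, and C7-C8 drops to a double bond. What do you get? The product carries no formal charges, and a new five-membered ring closes through N3, N6, C2, C7 and C8, sharing both nitrogens with the old ring.

No structure was relaxed in a solvent model: each such model acts on the gas-phase geometries as they are; every barrier is taken from the separated molecules; the level is B3LYP-D3(BJ)/def2-SVP throughout, and the kind of energy is electronic. For this step the calculation gives a barrier of 4.1 kcal/mol in the gas phase and of 10.4 kcal/mol in a conductor-like polarizable continuum model of acetonitrile; the shift with the change of medium is +6.3 kcal/mol. Taking the 187 counted steps of the class together, the same change of medium shifts the barrier by +3.1 kcal/mol in the median, and by +1.7 kcal/mol to +5.7 kcal/mol in eight of ten; this step, itself counted, lies above that span. With a further step of the class in view, the estimate of the barrier in the conductor-like model of acetonitrile is the value in the gas phase plus 3.1 kcal/mol, in most cases within 2.6 kcal/mol, the span's greatest distance from the median; the margin is as wide as the shift scatters in the class and says nothing of a model's accuracy; the margin of this class is larger than half of its median shift (2.6 kcal/mol against 3.1 kcal/mol): in eight of ten counted steps the barrier shifts the same way, by +1.7 kcal/mol at one end and +5.7 kcal/mol at the other. This step's barrier by the rule is 4.1 kcal/mol plus 3.1 kcal/mol, which is 7.2 kcal/mol, and the calculation in the conductor-like model of acetonitrile has 10.4 kcal/mol, and that leaves 3.2 kcal/mol, outside the margin; without the 3.1 kcal/mol of the rule the gap is 6.3 kcal/mol.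

How often such an estimate holds was counted on some computed cases of the class; for further cases it may hold less often.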